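`CC(=O)[N-:7]/[N+:9](C)=[N:3]/C(F)F.CC(=O)[C:8]#[CH:1]`

Question: how high is the barrier of this step, and how does its value vary with the kind of energy, the level of theory and the medium?

Answer: along the nitrogen chain, N7 carries a formal negative charge and an acetyl group, the central N9 carries a formal positive charge and a methyl group, and N3 carries a difluoromethyl group. On the alkyne, C8 carries an acetyl group and C1 carries a hydrogen. The reaction as drawn is `CC(=O)[N-:7]/[N+:9](C)=[N:3]/C(F)F.CC(=O)[C:8]#[CH:1]>>CC(=O)[N:7]1[N:9](C)[N:3](C(F)F)[CH:1]=[C:8]1C(C)=O`. The new bonds are N3-C1 and N7-C8. The product is a five-membered ring.

As drawn, from left to right, this step is a 1,3-dipolar cycloaddition of an azimine to an alkyne.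

The forecaster reasoned that the acetyl group on N7 would stabilise the azimine and make N7 less nucleophilic. It reasoned that the ketone on the alkyne would make C1 electrophilic. The forecaster expected N3 to reach C1 early and the bond from N7 to C8 to close somewhat later. It expected this uneven path to keep the barrier down. It also expected the lost stabilisation of the azimine and the bending of the alkyne to push the barrier up. The forecaster reasoned that two strong sigma bonds would replace an alkyne pi bond and a weak nitrogen-nitrogen pi interaction. It expected a negative reaction energy and thought the stabilisation of the azimine and the two nitrogen-nitrogen single bonds of the ring would limit it.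

What follows is electronic energy at ωB97M-V/def2-TZVP on geometries from B3LYP-D3(BJ)/def2-SVP in the gas phase wherever nothing else is named, with each barrier counted from the separated molecules. On that convention, the calculation finds a 9.8 kcal/mol barrier in electronic energy above the separated molecules at ωB97M-V/def2-TZVP//B3LYP-D3(BJ)/def2-SVP in the gas phase. As for the height of this saddle point, the blind forecast of 18.0 kcal/mol for the barrier in electronic energy above the separated molecules at ωB97M-V/def2-TZVP//B3LYP-D3(BJ)/def2-SVP in the gas phase lies 8.2 kcal/mol over the calculated value.

The kind of energy is the first thing to vary. Zero-point energy brings a 10.8 kcal/mol barrier in electronic energy with zero-point energy above the separated molecules at ωB97M-V/def2-TZVP//B3LYP-D3(BJ)/def2-SVP in the gas phase. The next kind yields a 10.4 kcal/mol barrier in enthalpy above the separated molecules at ωB97M-V/def2-TZVP//B3LYP-D3(BJ)/def2-SVP in the gas phase. The step to free energy brings a 24.0 kcal/mol barrier in free energy (harmonic, 1 atm) above the separated molecules at ωB97M-V/def2-TZVP//B3LYP-D3(BJ)/def2-SVP in the gas phase. The treatment of low modes after Grimme gives each vibration an entropy between that of a harmonic oscillator and that of a free rotor, closer to the rotor the softer the vibration, and it leaves zero-point energy and enthalpy harmonic. That treatment yields a 24.7 kcal/mol barrier in free energy (low modes after Grimme, 1 atm) above the separated molecules at ωB97M-V/def2-TZVP//B3LYP-D3(BJ)/def2-SVP in the gas phase. The standard state comes next, and the harmonic treatment has a 22.1 kcal/mol barrier in free energy (harmonic, 1 M) above the separated molecules at ωB97M-V/def2-TZVP//B3LYP-D3(BJ)/def2-SVP in the gas phase. Its low-mode counterpart is a 22.8 kcal/mol barrier in free energy (low modes after Grimme, 1 M) above the separated molecules at ωB97M-V/def2-TZVP//B3LYP-D3(BJ)/def2-SVP in the gas phase.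

The same geometries can then go to other levels, and the barrier in electronic energy above the separated molecules in the gas phase, always with the saddle point and the minima on both sides as optimised at B3LYP-D3(BJ)/def2-SVP, comes to 3.2 kcal/mol at B3LYP-D3(BJ)/def2-SVP, 5.2 kcal/mol at M06-2X/6-31G(d), 7.2 kcal/mol at PBE0-D3(BJ)/def2-TZVP, 6.5 kcal/mol at ωB97X-D/def2-SVP and 9.8 kcal/mol at ωB97M-V/def2-TZVP. Taken one at a time, in electronic energy in the gas phase, the change from B3LYP-D3(BJ)/def2-SVP to M06-2X/6-31G(d)//B3LYP-D3(BJ)/def2-SVP raises the barrier, counted from the separated molecules, by 2.0 kcal/mol. In the second comparison, in electronic energy in the gas phase, the change from B3LYP-D3(BJ)/def2-SVP to ωB97X-D/def2-SVP//B3LYP-D3(BJ)/def2-SVP raises the barrier, counted from the separated molecules, by 3.3 kcal/mol. In the third, in electronic energy in the gas phase, the change from B3LYP-D3(BJ)/def2-SVP to PBE0-D3(BJ)/def2-TZVP//B3LYP-D3(BJ)/def2-SVP raises the barrier, counted from the separated molecules, by 3.9 kcal/mol.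

Last comes the medium, where going from the gas phase to a conductor-like polarizable continuum model of acetonitrile at B3LYP-D3(BJ)/def2-SVP, in electronic energy, raises the barrier, counted from the separated molecules, by 2.5 kcal/mol. With the second model of that solvent, going from the gas phase to the SMD (solvation model based on density) continuum model of acetonitrile at B3LYP-D3(BJ)/def2-SVP, in electronic energy, raises the barrier, counted from the separated molecules, by 2.0 kcal/mol. For the other solvent, going from the gas phase to a conductor-like polarizable continuum model of toluene at B3LYP-D3(BJ)/def2-SVP, in electronic energy, raises the barrier, counted from the separated molecules, by 1.5 kcal/mol. In the final setting, going from the gas phase to the SMD (solvation model based on density) continuum model of toluene at B3LYP-D3(BJ)/def2-SVP, in electronic energy, raises the barrier, counted from the separated molecules, by 1.1 kcal/mol.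

What remains is where the step leads. The step has a reaction energy of -58.5 kcal/mol in electronic energy between the minima at the two ends of the path at ωB97M-V/def2-TZVP//B3LYP-D3(BJ)/def2-SVP in the gas phase. The calculation also holds a reaction energy of -56.0 kcal/mol in electronic energy between the minima at the two ends of the path at B3LYP-D3(BJ)/def2-SVP in the gas phase. It further yields a reaction energy of -69.4 kcal/mol in electronic energy between the separate, relaxed molecules of the two sides at ωB97M-V/def2-TZVP//B3LYP-D3(BJ)/def2-SVP in the gas phase. The blind forecast of -36.0 kcal/mol for the reaction energy in electronic energy between the separate, relaxed molecules of the two sides at ωB97M-V/def2-TZVP//B3LYP-D3(BJ)/def2-SVP in the gas phase lies 33.4 kcal/mol over the calculated value.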